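Starting with what sits on the reacting atoms in `C[C:8]([CH3:7])=[C:1](C)[CH-:6][N+:9]#[C:2]c1ccccc1F>>C[C:8](=[CH2:7])/[C:1](C)=[CH:6]\[N:9]=[CH:2]\c1ccccc1F`: C2 carries a fluorophenyl ring, with the fluorine on the ring carbon next to the point of attachment, and C7 is a methyl carbon attached to C8. As drawn, from left to right, this step is a [1,6] shift of hydrogen from a methyl group, cis to the dipole on the far carbon of the vinyl group, to the nitrile carbon of a C-vinyl nitrile ylide, giving a 2-azatriene.

Now the reactant, atom by atom along the chain. C8 carries a second methyl group as well as C7, and it is doubly bonded to C1. C1 bears a methyl group of its own and is singly bonded to C6. C6 bears one hydrogen and the formal negative charge. N9, next to it, bears the formal positive charge and is triply bonded to C2, and C2 has no hydrogen at all. The atoms C7, C8, C1, C6, N9 and C2 make up an open chain of six, with the two ends of the shift at C7 and C2. H7 is one of the three hydrogens on C7.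

In the step, the H7-C7 bond breaks and the H7-C2 bond forms. C7-C8 rises to a double bond, which leaves C7 as a methylene end. C8-C1 drops to a single bond and C1-C6 rises to a double bond. C2 now bears the former H7 beside the fluorophenyl ring and is doubly bonded to N9, and both formal charges are gone.

Gas phase, electronic energies, barriers from the reactant at its lowest located minimum; the geometries come from B3LYP-D3(BJ)/def2-SVP. Between B3LYP/def2-SVP and B3LYP-D3(BJ)/def2-SVP this step's barrier moves by -1.6 kcal/mol: from 13.6 kcal/mol to 12.0 kcal/mol. The median move among 166 steps of its class computed alike is -1.9 kcal/mol; the middle eight tenths reach from -3.2 kcal/mol to -0.7 kcal/mol: this step lies inside that span. For a next step computed alike expect the barrier at B3LYP-D3(BJ)/def2-SVP within 1.3 kcal/mol of its barrier at B3LYP/def2-SVP plus the class's median: among the steps counted the allowance covered eight of ten or more. By themselves this step's two barriers differ by 1.6 kcal/mol; the median puts the sum at 11.7 kcal/mol, a distance of 0.3 kcal/mol: within the allowance. The 166 steps counted include this step.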